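A: Take the drawn structures: `c12c(cccc2)nc(n1CCOC[C:7]#[CH:3])N1CCN(C)CC1.COc1ccc([N:1]=[N+:4]=[N-:9])cc1>>C1CN(C)CCN1c1n(c2c(n1)cccc2)CCOC[c:7]1[cH:3][n:1]([n:4][n:9]1)-c1ccc(OC)cc1`. C3 is the terminal alkyne carbon and bears a hydrogen, while C7 bears the ether methylene. In the azide, N1 is bonded to the anisyl ring, N4 is the central nitrogen and N9 is the terminal one.

B: What changes between the two sides?

A: The bonds C3-N1 and C7-N9 form. The product carries a five-membered ring.

A: As drawn, the step is a cycloaddition of an azide to a terminal alkyne that gives the 1,4-triazole.

B: What would somebody reason from the drawings?

A: The forecaster was given the drawings, the bonds that change, the method and what was asked, and no number. The forecaster reasoned that the azide would have to bend at N4 and the alkyne at C3 and C7, and it thought this distortion would be the main cost. The forecaster judged the alkyne to be essentially unactivated. It thought the benzimidazole and piperazine units too remote to affect the reacting carbons. It reasoned that a purely electronic energy would carry no thermal or entropic penalty. The forecaster pictured the flexible substrate folding its benzimidazole against the anisyl ring, and it expected this contact to stabilise the transition state.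

B: And the two forming bonds?

A: The forecaster expected C3-N1 to be the shorter bond because C3 has only a hydrogen and N1 the largest coefficient in the azide's donor orbital. It expected C7-N9 to be the longer bond because C7 bears the ether methylene.

B: Then to the calculation. On what footing do its energies stand?

A: Here barriers count from the separate molecules, in gas-phase electronic energy. Geometries and energies were taken from OrbMol v2, a neural network potential. The potential was fitted to ωB97M-V/def2-TZVPD. A small network trained on related steps at the potential's target DFT level corrected geometries and energies alike.

B: How high is the barrier?

A: The computation finds a barrier that comes to 14.4 kcal/mol. The blind guess of 17.0 kcal/mol for the barrier ended up 2.6 kcal/mol too high. The barrier rests on one starting conformer.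

B: And the overall energy of the step?

A: The two sides differ by an energy of reaction of -77.5 kcal/mol between the separated, relaxed molecules of both sides.

B: What about the bonds themselves?

A: Throughout, GFN2-xTB supplied both the charges and the Wiberg bond orders.

B: Then what do the new bonds look like at the transition state?

A: The new bonds show a C3-N1 bond order of 0.26 at the transition state and a C7-N9 bond order of 0.27.

B: And the bonds of the two reactants?

A: The alkyne carbons show a C3-C7 bond order of 2.58 at the transition state. The azide nitrogens show an N1-N4 bond order of 1.43 and an N4-N9 bond order of 2.09.

B: Now the lengths, with the product for scale.

A: The product has C3-N1 of length 1.35 Å at the product end of the path and C7-N9 measuring 1.36 Å at the product end of the path. The computed saddle point shows C3-N1 at 2.10 Å. The guess of 2.03 Å for C3-N1 was 0.07 Å too short.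

B: And the other new bond?

A: C7-N9 in the transition structure, 2.16 Å, is longer than C3-N1, 2.10 Å. The blind forecast of 2.22 Å for C7-N9 at the saddle point was 0.06 Å too long.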